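A: The forecaster saw the drawn structures, the bonds that change, the level, the medium and what was asked. It saw no number of the calculation. Here is the step: `c1ccc(C[C:2](=[CH2:8])[CH2:9][O:4][C:5]#[N:7])cc1>>c1ccc(C[C:2]([CH2:8][N:7]=[C:5]=[O:4])=[CH2:9])cc1`.

B: What kind of step is that?

A: The step drawn here, read from left to right, is a [3,3]-sigmatropic rearrangement of an allylic cyanate or thiocyanate to an isocyanate or isothiocyanate.

B: Atom by atom?

A: N7-C8 forms and O4-C9 breaks. C2-C8 drops to a single bond, and C9-C2 rises to a double bond. C5-O4 rises to a double bond too, and N7-C5 drops from a triple to a double bond. The reacting atoms C8, C2, C9, O4, C5 and N7 form a ring of six atoms at the transition state. The benzyl group stands on C2.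

B: What did the forecaster make of all that?

A: The forecaster reasoned that a cyanate was a high-energy group next to an isocyanate, so the step should be strongly exothermic. The transition state should therefore look more like the reactant than the product. The carbon-oxygen bond should be only partly stretched, and the new nitrogen-carbon bond should still be long. The forecaster concluded that the transition state would be early.

B: And the barrier?

A: The forecaster thought the cyanate nitrogen a good nucleophilic terminus, and it thought the oxygen a good leaving atom. It reasoned that the step should therefore be easy. It expected the benzyl group to have a small effect on the barrier. It guessed a figure for the barrier and a distance for each of the two bonds.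

B: Then to the calculation. How high is the climb?

A: First the convention: unless something else is named, barriers are counted from the reactant at its lowest located minimum and given in enthalpy, in the gas phase, at B3LYP-D3(BJ)/def2-TZVP//B3LYP-D3(BJ)/def2-SVP. Across the whole step the calculation gives a reaction energy that comes to -28.7 kcal/mol in enthalpy between the reactant and the product, each at its lowest located minimum at B3LYP-D3(BJ)/def2-TZVP//B3LYP-D3(BJ)/def2-SVP in the gas phase.

B: What does a continuum do to the barrier?

A: The barrier, counted from the reactant at its lowest located minimum, falls by 2.5 kcal/mol on the way from the gas phase into the SMD (solvation model based on density) continuum model of acetonitrile, at B3LYP-D3(BJ)/def2-SVP, in electronic energy. The barrier, counted from the reactant at its lowest located minimum, falls by 1.4 kcal/mol on the way from the gas phase into the SMD (solvation model based on density) continuum model of toluene, at B3LYP-D3(BJ)/def2-SVP, in electronic energy.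

B: And across the methods, back in the gas phase?

A: Keeping the structures of the saddle point and of the minima on both sides as B3LYP-D3(BJ)/def2-SVP gave them, the barrier in enthalpy above the reactant at its lowest located minimum in the gas phase is 14.7 kcal/mol at B3LYP-D3(BJ)/def2-SVP, 16.3 kcal/mol at B3LYP/6-31G(d), 13.3 kcal/mol at B3LYP-D3(BJ)/6-31G(d), 21.4 kcal/mol at ωB97X-D/def2-SVP and 12.6 kcal/mol at B3LYP-D3(BJ)/def2-TZVP. The blind forecast of 22.0 kcal/mol for the barrier in enthalpy above the reactant at its lowest located minimum at B3LYP-D3(BJ)/def2-TZVP//B3LYP-D3(BJ)/def2-SVP in the gas phase came out 9.4 kcal/mol too high.

B: Now the saddle point itself.

A: The structure has a single imaginary frequency of 297i cm-1, and the path has a single stage.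

B: What are the distances for the forming bond?

A: The computed path has N7-C8 at 1.44 Å at the product end of the path and N7-C8 at 2.41 Å at the transition state. The forecast of 2.35 Å for N7-C8 came out 0.06 Å too short, which counts as a hit.

B: And the breaking bond?

A: The optimised structures give O4-C9 at 1.47 Å at the reactant end of the path and O4-C9 at 2.04 Å at the transition state. The forecast of 1.95 Å for O4-C9 came out 0.09 Å too short, which counts as a hit.

B: What do the bond orders say?

A: Charges are IAO charges and bond orders are Wiberg bond orders in the IAO basis, at B3LYP-D3(BJ)/def2-SVP. The two reacting bonds stand at an N7-C8 bond order of 0.19 at the transition state and an O4-C9 bond order of 0.35. On the cyanate side the saddle point carries a C5-O4 bond order of 1.53 and an N7-C5 bond order of 2.37. On the allyl side it carries a C9-C2 bond order of 1.37 and a C2-C8 bond order of 1.55.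

B: Which of the two reacting bonds moves sooner?

A: Along the path O4-C9 changes before N7-C8, and at the transition state, N7-C8 is less advanced than O4-C9. N7-C8 makes up 45% of the stretching of the two forming and breaking bonds in the imaginary mode, and O4-C9 makes up 55% of the stretching of the two forming and breaking bonds in the imaginary mode.

B: How far along is the saddle point overall?

A: N7-C8 has covered 19% of the way to its product bond order at the transition state, and O4-C9 has covered 59% of the way to its product bond order. On average the two forming and breaking bonds stand at 39% of their change in bond order. The blind forecast that the transition state would be early holds: this is an early transition state.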